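In `C/[CH:4]=[CH:2]/C(=[OH+])/[CH:8]=[CH:5]/Cl>>C[C@@H:4]1[CH+:2]C(O)=[CH:8][C@H:5]1Cl`, a methyl group sits on C4 and a chlorine atom on C5, and each of these two carbons is the outer end of a carbon-carbon double bond. As drawn, from left to right, this step is a Nazarov cyclisation. The reactant is a ketone protonated on oxygen, so it is a cation, and its formal positive charge stands on that oxygen. The carbonyl carbon carries no label and stands at the centre of a five-carbon chain, bonded to C2 on one side and to C8 on the other. C2 and C8 are the inner carbons of the two double bonds, and each bears one hydrogen atom. C4 and C5 also bear one hydrogen atom each, beside the methyl group and the chlorine atom. Both double bonds are drawn trans: across C4-C2 the methyl group faces away from the carbonyl carbon, and across C8-C5 the chlorine atom does the same. In this step the two outer ends of the chain join, and C4-C5 forms. C4-C2 drops to a single bond, and C8-C5 drops to a single bond. The product is a five-membered carbocycle closed by the new bond, with a defined configuration drawn at C4 and at C5. Its oxygen is a hydroxyl group, the carbon bearing that group has a double bond to C8, and the formal positive charge stands on C2. The geometries come from B3LYP-D3(BJ)/def2-SVP; the barriers, electronic energies in the gas phase, count from the reactant at its lowest located minimum. This step's barrier is 26.9 kcal/mol at B3LYP-D3(BJ)/def2-SVP and 27.0 kcal/mol at B3LYP-D3(BJ)/def2-TZVP: it moves by +0.1 kcal/mol. The class's own record, 133 steps computed alike: a median move of -0.4 kcal/mol, eight of ten from -1.4 kcal/mol to +0.2 kcal/mol: this step lies inside that span. Between B3LYP-D3(BJ)/def2-SVP and B3LYP-D3(BJ)/def2-TZVP the class's median move is small, -0.4 kcal/mol: on a next step of this class computed alike it is the allowance that counts: 1.0 kcal/mol around the barrier at B3LYP-D3(BJ)/def2-SVP with the median added, as in eight of ten or more of these steps. For this step the sum is 26.5 kcal/mol and the barrier at B3LYP-D3(BJ)/def2-TZVP 27.0 kcal/mol: 0.5 kcal/mol apart, within the allowance; without the median added the miss is 0.1 kcal/mol; this step is itself among the 133 steps counted.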